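Question: in `C[C:3]#[N+:9][S-:6].C[N:4]=[CH2:8]>>C[C:3]1=[N:9][S:6][CH2:8][N:4]1C`, which bonds have to be made, which have to go, and what stands at the reacting atoms?

As drawn, from left to right, this step is a 1,3-dipolar cycloaddition of a nitrile sulfide to an imine.

Two bonds have to be made: C3-N4 joins the carbon of the nitrile sulfide to the nitrogen of the imine, and S6-C8 joins the sulfur to the methylene carbon of the imine. No bond breaks outright as drawn. C3-N9, a triple bond in the nitrile sulfide `C[C:3]#[N+:9][S-:6]`, drops to a double bond. N4-C8, the double bond of the imine `[CH2:8]=[N:4]C`, drops to a single bond. On the left, N9 bears a formal positive charge and S6 a formal negative charge. A methyl group sits on C3 and another on N4, and C8 carries two hydrogens. The product `CC1=NSCN1C` is a five-membered ring with no formal charges.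

Reaction energies are differences between the separate, relaxed molecules of the two sides; only the level of the energy changes: the geometries are those of B3LYP-D3(BJ)/def2-SVP; electronic energies in the gas phase are used throughout.

This step's reaction energy reads -42.8 kcal/mol at B3LYP-D3(BJ)/def2-SVP and -39.3 kcal/mol at B3LYP-D3(BJ)/def2-TZVP: the reaction energy shifts by +3.5 kcal/mol.

Among the 69 steps counted for this class, the same change of level shifts the reaction energy by +5.1 kcal/mol in the median, by +3.6 kcal/mol to +6.6 kcal/mol in eight of ten; this step is among those counted and lies under that span.

Given a further step of the class, add 5.1 kcal/mol to its reaction energy at B3LYP-D3(BJ)/def2-SVP to estimate the one at B3LYP-D3(BJ)/def2-TZVP; the margin is 1.5 kcal/mol, as far as that span reaches from the median; such a margin covers the move from one level to the other and says nothing of the error left at the second.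

On this step: -42.8 kcal/mol plus 5.1 kcal/mol gives -37.7 kcal/mol; at B3LYP-D3(BJ)/def2-TZVP the calculation gives -39.3 kcal/mol; 1.6 kcal/mol apart, outside the margin.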